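`Cl[C:2]([CH:9]=[C:3]=[O:10])=[O:7].CC(C)[C:5](C)=[O:8]>>CC(C)[C@:5]1(C)[O:7][C:2](Cl)=[CH:9][C:3](=[O:10])[O:8]1`

`C[C:2](=[O:7])[CH:9]=[C:3]=[O:10].CC(C)[C:5](C)=[O:8]>>CC(C)[C@@:5]1(C)[O:7][C:2](C)=[CH:9][C:3](=[O:10])[O:8]1`

Taken from left to right as drawn, the one reaction is a [4+2] cycloaddition of an alpha-oxoketene with a carbonyl compound to a 1,3-dioxin-4-one and so is the other.

Both reactions start from the same ketone: C5 carries a methyl group and an isopropyl group and is double-bonded to O8. Its partner on the left-hand side has the same backbone in both cases: O7 is double-bonded to C2, C2 is singly bonded to C9, and C9 is double-bonded to the ketene carbon C3, which holds O10. The right-hand side of each reaction is a single molecule built around a six-membered ring with two oxygens in it. Two new bonds close that ring: O7-C5 forms and C3-O8 forms. O7-C2 drops to a single bond, C9-C3 drops to a single bond, and C5-O8 drops to a single bond. C2-C9 rises to a double bond. The one group that changes sits on C2: a chloro group in the chloro member, a methyl group in the methyl member. On the left-hand side, that places it on the carbonyl carbon, directly on an atom whose bonds change. On the right-hand side, it sits on the ring carbon C2, directly on the new double bond and next to O7, the oxygen that now links to C5.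

A difference of 1.0 kcal/mol or less is too close to call; above that, the lower reaction energy is the more negative or less positive one; the same structures, those optimised at B3LYP-D3(BJ)/def2-SVP, are used at both levels; both reaction energies are defined alike: the difference between the separate, relaxed molecules of the two sides, with the left-hand side subtracted; only the level changes; the reaction energies stay electronic and in the gas phase.

The reaction energies at B3LYP-D3(BJ)/def2-SVP are -20.2 kcal/mol (the chloro member) and -31.8 kcal/mol (the methyl member); the two differ by 11.6 kcal/mol, with the methyl member the lower.

Taken at B3LYP-D3(BJ)/def2-TZVP, the reaction energy is -12.9 kcal/mol in the chloro member's case and -23.7 kcal/mol in the methyl member's: the methyl member is lower in reaction energy by 10.8 kcal/mol.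

The difference, the methyl member's reaction energy less the chloro member's, is what a formal exchange would cost or give: the methyl member's reaction forwards together with the chloro member's backwards.

Putting B3LYP-D3(BJ)/def2-TZVP in place of B3LYP-D3(BJ)/def2-SVP shifts the chloro member's reaction energy by +7.3 kcal/mol and the methyl member's by +8.1 kcal/mol; the difference between the two changes by 0.8 kcal/mol, from -11.6 kcal/mol to -10.8 kcal/mol.

Within the class (824 counted pairs from 468 reactions), this change of level shifts a reaction energy by 7.5 kcal/mol and the difference within a pair by 0.5 kcal/mol, median sizes; in eight pairs out of ten the difference changes by at most 1.0 kcal/mol; 551 pairs can be ranked at B3LYP-D3(BJ)/def2-SVP, and at B3LYP-D3(BJ)/def2-TZVP the ranking is unchanged in 502, reversed in none and lost, as too close, in 49; that count includes this pair.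

For one more pair from the class, take the difference at B3LYP-D3(BJ)/def2-TZVP to be its value at B3LYP-D3(BJ)/def2-SVP: within 1.0 kcal/mol of that value eight times out of ten; in 502 of the 551 ranked pairs the lower member stays the same; for a single reaction energy the median shift is 7.5 kcal/mol, two times the difference's 0.5 kcal/mol or more; the 1.0 kcal/mol reflects how the differences scatter, not how accurate either level is.

The rule, applied to this pair, misses by 0.8 kcal/mol, within the 1.0 kcal/mol allowed; the ranking is the same both times: the methyl member lies lower at B3LYP-D3(BJ)/def2-SVP and at B3LYP-D3(BJ)/def2-TZVP.

How often such an estimate holds was counted on some computed cases of the class; for further cases it may hold less often.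

For steps of this kind the more reliable ωB97M-V/def2-TZVP puts the reaction energy about 6 kcal/mol lower than B3LYP-D3(BJ)/def2-TZVP does.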